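Read the groups off the drawing of `C=C/[CH:8]=[C:9](/[CH:5]=C)[NH2:4]>>C=C[CH:8]([CH:5]=C)[C-:9]=[NH2+:4]`: C9 carries an amino group through N4 and a vinyl group through C5, and C8, joined to C9 by a double bond, carries one hydrogen and a second vinyl group. By its class are meant the steps of two public data sets, computed anew, that share its pattern of bonds formed, broken and changed in order between the same elements. The reactant is an open chain of six carbons with three double bonds in alternation, and C8 and C9 hold the middle one of the three. The amino group hangs on C9, an inner carbon of that chain, and N4 bears two hydrogens. C5 is the inner carbon of its vinyl group: it bears one hydrogen and a double bond to a methylene end. The step is a shift of that whole vinyl group from one carbon to its neighbour. C9-C5 breaks and C8-C5 forms, while C5 keeps its hydrogen and its double bond to the methylene end. C9-C8 drops to a single bond, and C9-N4 rises to a double bond. At the saddle point C5, C8 and C9 form a ring of three atoms; N4, the fourth reacting atom, lies outside that ring, and so does C9-N4. The vinyl group already on C8 has no bond that changes, and no hydrogen changes its place. In the product, C8 is a saturated carbon bearing one hydrogen, both vinyl groups and C9. C9 now has two neighbours, C8 and N4, and is drawn with a formal negative charge, while N4, with its two hydrogens, is drawn with a formal positive charge. On geometries from B3LYP-D3(BJ)/def2-SVP throughout: electronic energies in the gas phase, with barriers from the minimum at the reactant end of the path. 73.9 kcal/mol at B3LYP/def2-SVP, 74.2 kcal/mol at B3LYP-D3(BJ)/def2-SVP: this step's barrier moves by +0.3 kcal/mol between the two. Of its class 116 steps are computed alike: for them that move has a median of -0.1 kcal/mol, and eight of ten lie between -0.6 kcal/mol and +0.3 kcal/mol: this step lies at the upper edge of that span. The class's median move, -0.1 kcal/mol, is small: what counts on a next step of this class computed alike is the allowance: the barrier at B3LYP/def2-SVP with the median added came within 0.5 kcal/mol of the barrier at B3LYP-D3(BJ)/def2-SVP in eight of ten or more of these steps. For this step too the sum came within the allowance: 73.8 kcal/mol, 0.4 kcal/mol from its barrier at B3LYP-D3(BJ)/def2-SVP; taken as it is, the barrier at B3LYP/def2-SVP misses that at B3LYP-D3(BJ)/def2-SVP by 0.3 kcal/mol; this step is one of the 116 steps counted.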